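Which bonds have to be made and broken in `C[Si](C)(C)[N:4]=[N+:9]=[N-:6].[CH:2]#[CH:7]>>C[Si](C)(C)[n:4]1[n:9][n:6][cH:7][cH:2]1`?

As drawn, from left to right, this step is a 1,3-dipolar cycloaddition of an azide to an alkyne. The new bonds are N4-C2 and N6-C7, and no bond between labelled atoms is gone. On the left stand two molecules. One is trimethylsilyl azide: a silicon atom with three methyl groups is bonded to N4, the end of the chain N4, N9, N6. Both links of that chain are drawn double, N9 carries a formal positive charge and N6 a formal negative one. The other is acetylene, with C2 and C7 joined by a triple bond and one hydrogen on each carbon. On the right stands one molecule, a triazole with the trimethylsilyl group on N4. Its ring has five atoms, in the order N4, N9, N6, C7, C2. The formal charges of the azide are absent from it, and C2-C7 is now a ring bond.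

The geometries come from B3LYP-D3(BJ)/def2-SVP and stay the same at both levels; each reaction energy is taken between the separate, relaxed molecules of the two sides; the comparison is of electronic energies in the gas phase. This step's reaction energy is -65.9 kcal/mol at M06-2X/def2-TZVP and -68.7 kcal/mol at ωB97M-V/def2-TZVP: a shift of -2.8 kcal/mol. In this class, with 427 steps counted, the median shift is -3.5 kcal/mol, with eight of ten between -4.5 kcal/mol and -3.1 kcal/mol; among those counted, this step lies over that span. As to a further step of the class, take 3.5 kcal/mol off the value at M06-2X/def2-TZVP, and the result estimates its reaction energy at ωB97M-V/def2-TZVP, with a margin of 1.0 kcal/mol (how far the span above reaches from its median); what the margin covers is the shift's spread among the counted steps, not the error of either level. Worked on this step, -65.9 kcal/mol less 3.5 kcal/mol makes -69.4 kcal/mol; at ωB97M-V/def2-TZVP the calculation gives -68.7 kcal/mol; the difference, 0.7 kcal/mol, is inside the margin; a step beyond the span's end nearer the median can still lie inside the margin, which is the span's longer side.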